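`N#C[C:9]1=[C:2](C2OCCO2)[C@H:3]2O[C@@H:6]1[CH:7]=[CH:8]2`

The reacting atoms of this step bear a cyano group on C9 and a dioxolane ring on C2: `N#C[C:9]1=[C:2](C2OCCO2)[C@H:3]2O[C@@H:6]1[CH:7]=[CH:8]2>>N#C[C:9]#[C:2]C1OCCO1.o1[cH:3][cH:8][cH:7][cH:6]1`. The dioxolane ring is a five-membered ring with two oxygens, and it is joined to C2 through its carbon between those oxygens. C9 and C2 are the two carbons of one ring double bond in the reactant `N#C[C:9]1=[C:2](C2OCCO2)[C@@H:3]2[CH:8]=[CH:7][C@H:6]1O2`, and neither bears a hydrogen. Next to them stand two bridgehead carbons: C3 is bonded to C2, and C6 is bonded to C9. Each bridgehead carbon bears one hydrogen and is bonded to the bridging oxygen, which links C3 to C6. The remaining carbons, C7 and C8, bear one hydrogen each and are joined by another ring double bond; C8 is bonded to C3, and C7 is bonded to C6. The carbons C2, C3, C8, C7, C6 and C9 make up a six-membered ring, spanned by the oxygen bridge. As drawn, from left to right, this step is a retro-Diels-Alder loss of an alkyne from a 7-oxanorbornadiene to a furan.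

Two bonds break in this step, C3-C2 and C6-C9. These are the single bonds that tie C2 and C9 to the bridgehead carbons. The fragment that leaves holds C9 and C2 with their groups, and it is the alkyne `N#C[C:9]#[C:2]C1OCCO1`. In this product, C9-C2 is drawn as a triple bond, C9 keeps its cyano group and C2 keeps its dioxolane ring, with one of these groups at each end of the alkyne. C2 is now bonded to C9 and the dioxolane carbon, and C9 to C2 and the cyano carbon. The other fragment holds C3, C8, C7, C6 and the oxygen. The oxygen stays bonded to C3 and C6, and these five atoms make up the five-membered ring of the furan `[cH:7]1[cH:8][cH:3]o[cH:6]1`. Within this ring, C3-C8 rises to a double bond, C7-C6 rises to a double bond, and C8-C7 drops to a single bond. Each of the four furan carbons keeps its one hydrogen. The cyano group and the dioxolane ring are drawn alike on both sides of the reaction.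

Energies are electronic, at B3LYP-D3(BJ)/def2-SVP in the gas phase, counted from the minimum at the reactant end of the path; how far a bond has come means the share made of its change in Wiberg bond order between the path's two ends. The step has a barrier of 30.9 kcal/mol and a reaction energy of +11.5 kcal/mol. At the saddle point C3-C2 measures 1.92 Å (bond order 0.50) and C6-C9 measures 2.47 Å (bond order 0.24). There the two breaking bonds have come 61% of their way on the mean; in its class, 224 steps computed alike, the median is 60% and eight of ten lie between 59% and 63%: this step lies inside that span. Halved at the median of their reaction energies, +11.2 kcal/mol, these steps show a median of 60% at the saddle points of the less uphill half and of 61% in the other half: within a point of each other: in this class the two halves do not part; this step is of the more uphill half. Taken class by class, 167 classes computed alike: the classes' saddle points lie at a median of 26% in the third with the most downhill median reaction energies (-107.9 kcal/mol to -35.0 kcal/mol), 39% in the middle third, 51% in the third at the uphill end (-7.8 kcal/mol to +38.4 kcal/mol); this step's class, at +11.2 kcal/mol, belongs to the last third; for related steps textbooks know this direction, the more downhill the earlier the saddle point, as the Hammond postulate. Within 3 points of the median of this step's class: there lie eight of ten or more of its steps, and so much a next step of the class has to allow for. On the same geometries the more reliable ωB97M-V/def2-TZVP gives this step a barrier of 39.6 kcal/mol and a reaction energy of +17.0 kcal/mol. At ωB97M-V/def2-TZVP the median reaction energy for this step's class would be about +14 kcal/mol in place of +11.2 kcal/mol.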